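`Cl[C:6]([CH:4]=[CH2:5])=[CH2:3].O=C1C=CC(=O)[CH:7]=[C:1]1Br`

Structures first. The partner that stays the same in both members is the bromoquinone `O=C1C=CC(=O)[C:1](Br)=[CH:7]1`, with a bromine on C1 and a hydrogen on C7. The other partner is a diene with its terminal carbons at C3 and C5. The one change: the chloro group of `[CH2:5]=[CH:4][C:6](=[CH2:3])Cl` becomes the trifluoromethyl group of `[CH2:5]=[CH:4][C:6](=[CH2:3])C(F)(F)F`. Either group sits on C6, an atom that gets no new bond, but C6 is directly attached to C3, which does. C5-C7 and C3-C1 form, C4-C6 rises to a double bond, and C7-C1, C3-C6 and C4-C5 drop to single bonds. The reacting atoms make a ring of six atoms at the transition state, exo in both members.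

The forecaster pictured a normal-demand cycloaddition between an electron-rich diene and an electron-poor quinone. It reasoned that the barrier should fall as the diene gets richer in electrons. It thought the chloro group would leave the occupied frontier orbital of the diene close to that of plain butadiene. It expected the trifluoromethyl group to pull density out of the diene and widen the gap to the empty orbital of the quinone. It concluded that the chloro member would have the lower barrier and guessed a size for the gap.

Unless something else is named, an energy here is an electronic energy at ωB97M-V/def2-TZVP on geometries from B3LYP-D3(BJ)/def2-SVP in the gas phase, and a barrier is counted from the separated molecules. On the direction of the difference, the blind forecast that the chloro member would have the lower barrier does not hold: the barrier in electronic energy above the separated molecules at ωB97M-V/def2-TZVP//B3LYP-D3(BJ)/def2-SVP in the gas phase for the trifluoromethyl member, 16.9 kcal/mol, is lower than that for the chloro member, 18.0 kcal/mol. The blind forecast of 2.0 kcal/mol for the gap by which the chloro member would lie below the other, both barriers taken in electronic energy above the separated molecules at ωB97M-V/def2-TZVP//B3LYP-D3(BJ)/def2-SVP in the gas phase, came out 3.1 kcal/mol too large. Swapping the chloro group for the trifluoromethyl group, the barrier in electronic energy above the separated molecules at ωB97M-V/def2-TZVP//B3LYP-D3(BJ)/def2-SVP in the gas phase of the trifluoromethyl member lies 1.1 kcal/mol below that of the chloro member.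

Now the two transition states. The bond orders are of Wiberg's kind, in the IAO basis and the charges are IAO charges, at B3LYP-D3(BJ)/def2-SVP. The group stands on C6, and C6 is bonded to C3. The next bond to ask about is C3-C1, with C5-C7 at the other end of the diene. C5-C7 at the transition state of the chloro member, 2.19 Å, is shorter than C3-C1, 2.31 Å. Turning to the other member, C3-C1 at the transition state of the trifluoromethyl member, 2.34 Å, is longer than C5-C7, 2.17 Å. Setting the pair side by side, the two members are about the same in the C5-C7 distance, the C3-C1 distance, the charge on C5, the charge on C3, the charge on C7 and the charge on C1, all at the transition state. For the position along the path, the transition state is early in both members.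

The step ends in the cycloadducts `O=C1C=CC(=O)[C@]2(Br)CC(Cl)=CC[C@H]12` and `O=C1C=CC(=O)[C@@]2(Br)CC(C(F)(F)F)=CC[C@@H]12`. For these two end points, the reaction energy in electronic energy between the separate, relaxed molecules of the two sides at ωB97M-V/def2-TZVP//B3LYP-D3(BJ)/def2-SVP in the gas phase for the chloro member, -46.9 kcal/mol, is higher than that for the trifluoromethyl member, -48.7 kcal/mol.

One more look at the two barriers for these notes: the barrier in electronic energy above the separated molecules at B3LYP-D3(BJ)/def2-SVP in the gas phase for the chloro member, 11.6 kcal/mol, is higher than that for the trifluoromethyl member, 10.5 kcal/mol.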